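Here is today's case, and keep your eye on the labels: `O=[CH:2][C:8](=[O:7])/[C:1](O)=[CH:5]/O>>O=[CH:2][CH:5](O)[C:1](O)=[C:8]=[O:7]`. Start on the left-hand side. C2 is the carbon of a formyl group, so it carries one hydrogen and a doubly bonded oxygen, and its only carbon neighbour is C8. C8 is a ketone carbon: it carries O7 as its doubly bonded oxygen and sits between C2 and C1. C1 bears a hydroxyl group and is doubly bonded to C5, and C5 bears a hydroxyl group and one hydrogen. You can see that each end of that carbon-carbon double bond holds an oxygen.

Now read the right-hand side. C2 is a formyl carbon here as well, but its carbon neighbour is C5, a saturated carbon that holds a hydrogen, a hydroxyl group, C2 and C1. C1 keeps its hydroxyl group, and C8 has double bonds to both C1 and O7.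

Compare the two drawings and you see the formyl group move from C8 to C5, across C1. C5-C2 forms and C8-C2 breaks. C1-C5 drops to a single bond, and C1-C8 rises to a double bond. At the transition state, C2, C8, C1 and C5 make a ring of four atoms, and O7 stands outside it.

You need two conventions for the walk along the path. The level is B3LYP-D3(BJ)/def2-SVP in the gas phase and the energies are given in electronic energy, unless something else is named; a barrier is counted from the minimum at the reactant end of the path. Also, the bond orders are of Wiberg's kind, in the IAO basis.

Begin with C2 and its two carbon partners, C8 and C5. 50% into the stretch of the path in which the bonds change, the electronic energy at B3LYP-D3(BJ)/def2-SVP in the gas phase stands at 65.2 kcal/mol above the minimum at the reactant end of the path; C5-C2 is 1.84 Å long (bond order 0.50), C8-C2 is 1.60 Å long (0.80).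

Where does the transition state lie? The transition state comes at 55% of the stretch of the path in which the bonds change.

How high is it? The climb comes out as a 67.0 kcal/mol barrier in electronic energy above the minimum at the reactant end of the path at B3LYP-D3(BJ)/def2-SVP in the gas phase, with a 68.2 kcal/mol barrier in electronic energy above the minimum at the reactant end of the path at ωB97M-V/def2-TZVP//B3LYP-D3(BJ)/def2-SVP in the gas phase right beside it. The path has a single stage.

Do C5-C2 and C8-C2 change together or one after the other? Along the path C5-C2 changes before C8-C2.

Where along the stretch does each bond reach its midpoint? C5-C2 is half changed at 49% of the stretch of the path in which the bonds change, and C8-C2 is half changed at 67% of that stretch.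

How far have the two bonds come at the transition state? The two forming and breaking bonds have made 46% of their change in bond order at the transition state, on average: by that measure (under 40% early, over 60% late) it is central; where it lies on the way, in per cent of the stretch, is another measure.

Now turn to C8-C2, the bond that breaks, and keep C5-C2 in view beside it. 99% into the stretch of the path in which the bonds change, the electronic energy at B3LYP-D3(BJ)/def2-SVP in the gas phase stands at 33.8 kcal/mol above the minimum at the reactant end of the path; C5-C2 is 1.53 Å long (bond order 0.93), C8-C2 is 2.31 Å long (0.08).

Note that the point at 99% of that stretch is not the path's end: its energy stands 14.1 kcal/mol above the minimum at the product end of the path. The calculation gives a reaction energy of 19.7 kcal/mol in electronic energy between the minima at the two ends of the path at B3LYP-D3(BJ)/def2-SVP in the gas phase.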